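What is the barrier of `C1CC([S@:6]([S:1][CH3:7])=[O:4])C1>>[CH2:7]=[S:1].C1CC([S:6][OH:4])C1`, and how far does that number differ from one level of theory to another?

Start with the bonds. H7-O4 has to form, H7-C7 has to break and S1-S6 has to break. Across the step, C7-S1 rises to a double bond and S6-O4 drops to a single bond. At the saddle point the reacting atoms H7, O4, S6, S1 and C7 form a ring of five atoms. The step drawn here, read from left to right, is a syn elimination of a thiosulfinate over five centres, giving a thiocarbonyl compound and a sulfenic acid.

The saddle point and the minima on both sides were optimised at B3LYP-D3(BJ)/def2-SVP, and every other level is a single point on those geometries. How high does the saddle point stand above the reactant? What is the reaction energy? How far does the barrier differ at each of the other levels?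

Unless something else is named, barriers are counted from the reactant at its lowest located minimum and given in electronic energy, in the gas phase, at B3LYP-D3(BJ)/def2-SVP. For the geometry's own level, the calculation gives a barrier that comes to 17.7 kcal/mol above the reactant at its lowest located minimum, in electronic energy at B3LYP-D3(BJ)/def2-SVP in the gas phase. Beside it stands a reaction energy of 22.5 kcal/mol between the separate, relaxed molecules of the two sides, in electronic energy at B3LYP-D3(BJ)/def2-SVP in the gas phase.

Take the basis set next, with B3LYP-D3(BJ)/6-31G(d). Now we have a barrier that comes to 22.4 kcal/mol above the reactant at its lowest located minimum, in electronic energy at B3LYP-D3(BJ)/6-31G(d)//B3LYP-D3(BJ)/def2-SVP in the gas phase. The step carries a reaction energy of 25.3 kcal/mol between the separate, relaxed molecules of the two sides, in electronic energy at B3LYP-D3(BJ)/6-31G(d)//B3LYP-D3(BJ)/def2-SVP in the gas phase. Set against the starting value, from B3LYP-D3(BJ)/def2-SVP to B3LYP-D3(BJ)/6-31G(d)//B3LYP-D3(BJ)/def2-SVP the barrier, counted from the reactant at its lowest located minimum, rises by 4.7 kcal/mol; both barriers are in electronic energy in the gas phase.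

Now the functional changes and the basis set stays, with PBE0-D3(BJ)/def2-SVP. Here the saddle point gives a barrier that comes to 18.2 kcal/mol above the reactant at its lowest located minimum, in electronic energy at PBE0-D3(BJ)/def2-SVP//B3LYP-D3(BJ)/def2-SVP in the gas phase. Beside it stands a reaction energy of 25.6 kcal/mol between the separate, relaxed molecules of the two sides, in electronic energy at PBE0-D3(BJ)/def2-SVP//B3LYP-D3(BJ)/def2-SVP in the gas phase. Once again against the starting value, from B3LYP-D3(BJ)/def2-SVP to PBE0-D3(BJ)/def2-SVP//B3LYP-D3(BJ)/def2-SVP the barrier, counted from the reactant at its lowest located minimum, moves by 0.5 kcal/mol: the two values count as about the same; both barriers are in electronic energy in the gas phase.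

The third functional comes with three basis sets, and ωB97X-D/def2-SVP opens the series. This single point yields a barrier that comes to 20.8 kcal/mol above the reactant at its lowest located minimum, in electronic energy at ωB97X-D/def2-SVP//B3LYP-D3(BJ)/def2-SVP in the gas phase. The step carries a reaction energy of 19.2 kcal/mol between the separate, relaxed molecules of the two sides, in electronic energy at ωB97X-D/def2-SVP//B3LYP-D3(BJ)/def2-SVP in the gas phase. For the shift, from B3LYP-D3(BJ)/def2-SVP to ωB97X-D/def2-SVP//B3LYP-D3(BJ)/def2-SVP the barrier, counted from the reactant at its lowest located minimum, rises by 3.1 kcal/mol; both barriers are in electronic energy in the gas phase.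

The second basis set of the series gives ωB97X-D/6-311+G(d,p). With it we reach a barrier that comes to 23.5 kcal/mol above the reactant at its lowest located minimum, in electronic energy at ωB97X-D/6-311+G(d,p)//B3LYP-D3(BJ)/def2-SVP in the gas phase. Beside it stands a reaction energy of 17.7 kcal/mol between the separate, relaxed molecules of the two sides, in electronic energy at ωB97X-D/6-311+G(d,p)//B3LYP-D3(BJ)/def2-SVP in the gas phase. Against the starting value, from B3LYP-D3(BJ)/def2-SVP to ωB97X-D/6-311+G(d,p)//B3LYP-D3(BJ)/def2-SVP the barrier, counted from the reactant at its lowest located minimum, rises by 5.8 kcal/mol; both barriers are in electronic energy in the gas phase.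

The series closes with ωB97X-D/def2-TZVP. The saddle point now gives a barrier that comes to 28.8 kcal/mol above the reactant at its lowest located minimum, in electronic energy at ωB97X-D/def2-TZVP//B3LYP-D3(BJ)/def2-SVP in the gas phase. The step carries a reaction energy of 27.5 kcal/mol between the separate, relaxed molecules of the two sides, in electronic energy at ωB97X-D/def2-TZVP//B3LYP-D3(BJ)/def2-SVP in the gas phase. For this final shift, from B3LYP-D3(BJ)/def2-SVP to ωB97X-D/def2-TZVP//B3LYP-D3(BJ)/def2-SVP the barrier, counted from the reactant at its lowest located minimum, rises by 11.1 kcal/mol; both barriers are in electronic energy in the gas phase.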